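Which bonds have to be made and broken in `N[C:7](O)=[CH2:3].C=[CH:1][NH2:4]>>N[CH:7](O)[CH3:3].C=[C:1]=[NH:4]`, and how high is the barrier of this step? The class of this step gathers steps that start from two molecules, drawn from a public data set and recomputed at one level, in each of which, as here, two carbon-hydrogen bonds form, a carbon-hydrogen bond breaks, a hydrogen-nitrogen bond breaks, a carbon-nitrogen single bond becomes a double bond and a carbon-carbon double bond becomes a single bond. Of a structure only the changing bonds, and which of them have an atom in common, decide on membership; 10 non-hydrogen atoms is the largest member's size. C3-H1 and C7-H4 have to be made, and C1-H1 and N4-H4 have to be broken. C7-C3 drops to a single bond and N4-C1 rises to a double bond. One molecule is an ethene with two groups on the same carbon: C7 carries an amino group and a hydroxy group, and C3 is a methylene end. The other molecule is an ethene with one amino group: C1 carries H1 and the nitrogen N4, and it is double-bonded to an unlabelled methylene carbon. N4 carries H4 and one other hydrogen. At the saddle point, C7, C3, H1, C1, N4 and H4 form a ring of six atoms. In the product that holds the oxygen, C3 is now a methyl carbon and C7 bears the former H4. In the other product, C1 bears no hydrogen and has double bonds to N4 and to the methylene carbon, and N4 bears one hydrogen. In this class two molecules meet at the saddle point; level, geometries and harmonic frequencies: B3LYP-D3(BJ)/def2-SVP, gas phase; both barriers count from the separated molecules. No vibration is ever at rest; what all of them keep at absolute zero is the zero-point energy, and its change enters the barrier. In electronic energy the barrier is 57.0 kcal/mol, with zero-point energy 53.4 kcal/mol: this step's correction comes to -3.6 kcal/mol. Four in five of 51 counted steps of the class show a correction from -3.7 kcal/mol to -2.8 kcal/mol, median -3.2 kcal/mol; this step's correction lies inside that range. For a further step of the class: its electronic barrier less 3.2 kcal/mol, margin 0.5 kcal/mol: enough in at least four of five counted steps. Applied here the rule yields 53.8 kcal/mol, the calculation 53.4 kcal/mol; that leaves 0.4 kcal/mol, which is inside the margin. On the same geometries the more reliable ωB97M-V/def2-TZVP gives this step an electronic barrier of 65.9 kcal/mol.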